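`C[CH2:8][CH:4](C)[NH:6][NH:3]N`

What happens to the bonds in this step, and what margin do I keep on the barrier of a further step like it?

Start with the ring of reacting atoms at the saddle point: five atoms, C8, C4, N6, N3 and H3, in that order round the ring. Here is the reaction as drawn: `C[CH2:8][CH:4](C)[NH:6][NH:3]N>>C[CH-:4]/[NH+:6]=[N:3]\N.C[CH3:8]`. In this step a carbon-hydrogen bond forms, a carbon-carbon bond breaks, a hydrogen-nitrogen bond breaks and a nitrogen-nitrogen single bond becomes a double bond; the steps of its class, steps that start from one molecule, taken from a public data set and computed anew, all share this pattern of bonds between the same elements. The class takes in which changing bonds share an atom and leaves out all else in a structure; in size the members go up to 10 non-hydrogen atoms.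

Now take the reactant slowly. It is one open-chain molecule. C4 carries a methyl group and one hydrogen, and it links N6 to C8, the methylene carbon of an ethyl group. N6 bears one hydrogen and is joined to N3. N3 bears H3 and an amino group, which completes a chain of three nitrogens.

Next, the changes. N3-H3 breaks and C8-H3 forms. C4-C8 breaks as well. C8, with its methyl group and the former H3, makes up ethane, the second product. N6-N3 rises to a double bond. In the other product, C4 bears its methyl group, one hydrogen and a formal negative charge. N6 keeps its hydrogen and bears a formal positive charge, and N3 bears the amino group at the end of the new double bond.

The two barriers told here count from the minimum at the reactant end of the path; in this class one molecule passes through the saddle point; all at B3LYP-D3(BJ)/def2-SVP, geometries and harmonic frequencies too, as an ideal gas at 298.15 K and 1 atm. To reach a free energy of activation the electronic barrier is corrected for zero-point energy, for thermal enthalpy and, through minus the temperature times its change, for entropy. The electronic barrier of this step, 62.8 kcal/mol, becomes 57.9 kcal/mol in free energy: the correction amounts to -4.9 kcal/mol. A lone molecule gives up neither its translation nor much of its rotation on the way up, so the entropy term stays small: -0.1 kcal/mol. -5.5 kcal/mol is the median correction over 51 of the class's steps, and -6.5 kcal/mol to -4.6 kcal/mol holds four in five of them; the step told here lies inside that range. With only the electronic barrier of a further step in hand: take off 5.5 kcal/mol, keep 1.0 kcal/mol as margin; at least four of five counted steps lay inside. For this step the median correction gives 57.3 kcal/mol, the computed barrier 57.9 kcal/mol: a gap of 0.6 kcal/mol, inside the margin.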